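The bonds to be made and broken are named by the atom labels of `[BH3-:5][NH3+:4].C1CC1[C:1](C1CC1)=[O:8]>>[BH2:5][NH2:4].C1CC1[CH:1](C1CC1)[OH:8]`. The step drawn here, read from left to right, is a transfer of two hydrogens from an amine borane to a carbonyl group. H4-O8 and H5-C1 form, while H4-N4 and B5-H5 break. H5 passes from B5 to C1, and H4 passes from N4 to O8. In the amine borane, B5 carries a formal negative charge and three hydrogens, H5 among them. N4 carries a formal positive charge and three hydrogens, H4 among them, and B5 is bonded to N4. The other reactant is a ketone, with C1 double-bonded to O8. C1 also carries two cyclopropyl groups, each a three-membered carbon ring attached through one of its ring carbons. C1-O8 drops to a single bond. The product from the amine borane has two hydrogens on B5 and two on N4, and neither atom carries a formal charge as drawn. The product from the ketone is an alcohol, in which C1 bears the former H5 beside the two cyclopropyl groups and O8 bears the former H4. Every structure stays as optimised in the gas phase; a solvent model changes the energy alone; every barrier here is an electronic energy at B3LYP-D3(BJ)/def2-SVP; every barrier is taken from the separated molecules. The barrier of this step is 3.4 kcal/mol in the gas phase, 9.0 kcal/mol in a conductor-like polarizable continuum model of toluene; that makes a shift of +5.6 kcal/mol. Taking the 62 counted steps of the class together, the shifts centre on a median of +5.3 kcal/mol, with eight of ten inside +4.6 kcal/mol to +5.9 kcal/mol; this step, itself counted, lies within that span. Should a further step of the class come up, the barrier in the conductor-like model of toluene is estimated as the one in the gas phase plus 5.3 kcal/mol; that estimate has a margin of 0.7 kcal/mol, the span's greatest distance from the median; the margin takes up the spread of the shift: how near a continuum model comes to a real solvent is another matter. Taking this step as the case, 3.4 kcal/mol plus 5.3 kcal/mol is 8.7 kcal/mol, while the conductor-like model of toluene gives 9.0 kcal/mol, a distance of 0.3 kcal/mol, inside the margin; with nothing added the gap would be 5.6 kcal/mol.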